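Note to self, who sits where in `C[N+:3](=[CH2:9])[CH2-:2].C[C:7]#[C:1]c1cc(F)cc(F)c1>>C[N:3]1[CH2:9][C:7](C)=[C:1](c2cc(F)cc(F)c2)[CH2:2]1`: a methyl group on N3, a methyl group on C7, a difluorophenyl ring on C1, and plain methylene ends at C2 and C9. The step drawn here, read from left to right, is a 1,3-dipolar cycloaddition of an azomethine ylide to an alkyne. The azomethine ylide `[CH2:9]=[N+:3]([CH2-:2])C` has the three-atom chain C9, N3, C2 as its backbone. C9 is double-bonded to N3, and C2 is single-bonded to N3. As drawn, N3 carries the formal plus charge and C2 the formal minus charge. The alkyne `C[C:7]#[C:1]c1cc(F)cc(F)c1` has its triple bond between C7 and C1, and neither of these carbons bears a hydrogen. The two fluorines of its aryl ring stand meta to the ring carbon bonded to C1, with one ring hydrogen para to that carbon. Two carbon-carbon bonds form. C9-C7 joins the double-bonded end of the ylide to the methyl-bearing alkyne carbon. C2-C1 joins the formally negative end to the aryl-bearing alkyne carbon. C9-N3 drops to a single bond, and C7-C1 drops to a double bond. New in the product `C[C:7]1=[C:1](c2cc(F)cc(F)c2)[CH2:2][N:3](C)[CH2:9]1` is a five-membered ring holding N3, C9, C7, C1 and C2, with C7 and C1 as its two alkene carbons and N3 as a neutral amine nitrogen bearing three single bonds. The geometries come from B3LYP-D3(BJ)/def2-SVP; the barriers, electronic energies in the gas phase, count from the complex of the two partners. 3.0 kcal/mol at B3LYP-D3(BJ)/def2-SVP, 4.5 kcal/mol at ωB97M-V/def2-TZVP: this step's barrier moves by +1.5 kcal/mol between the two. Of its class 37 steps are computed alike: for them that move has a median of +0.9 kcal/mol, and eight of ten lie between -0.1 kcal/mol and +1.5 kcal/mol: this step lies at the upper edge of that span. The class moves by +0.9 kcal/mol in the median, by less than its allowance; on a single step the median may help or not; for a next step computed alike, put the ωB97M-V/def2-TZVP barrier at the B3LYP-D3(BJ)/def2-SVP barrier plus the class's median, allowance 1.0 kcal/mol: it held in eight of ten or more of these steps. With no median added, this step's two barriers, 3.0 kcal/mol and 4.5 kcal/mol, are 1.5 kcal/mol apart; the sum with the median is 3.9 kcal/mol, 0.6 kcal/mol the distance left: within the allowance. The 37 steps counted include this step.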